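Question: for the step `CCC[C@H]1C[C@@H:8]2[N:7]=[N:1][C@@:9]1(C)[N:3]=[N:4]2>>CCC[C@H]1C[CH:8]=[N:7][N:1]=[C:9]1C.[N:4]#[N:3]`, how high is the barrier, where does the transition state lie, and do the two carbon-nitrogen bonds that break change together or one after the other?

Answer. C9 carries a methyl group and no hydrogen, and it is bonded to N1, to N3 and to the ring carbon that bears the propyl group. C8 carries a hydrogen, and it is bonded to N7, to N4 and to a methylene carbon. That methylene carbon and the propyl-bearing carbon are bonded to each other, so they form one bridge between C8 and C9. N7 and N1, joined by a double bond, form the second bridge, and N3 and N4, joined by a double bond, form the third. C8 and C9 are therefore the two bridgeheads of the bicycle. Each ring of the drawn reactant has six members.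

The step drawn here, read from left to right, is a retro-Diels-Alder loss of dinitrogen from the bicyclic adduct of an azine and an alkene.

C9-N3 and N4-C8 break, and N3 and N4 leave as a nitrogen molecule with a triple bond. In the ring left behind, C8-N7 rises to a double bond, C9-N1 rises to a double bond and N7-N1 drops to a single bond. The remaining ring has six members, and it keeps the methyl group and the propyl group.

The forecaster reasoned that the triple bond of the departing nitrogen molecule should make the step strongly downhill. The forecaster expected the barrier to stay below what an all-carbon framework would need. It judged that the same downhill pull should place the transition state toward the reactant side, and so it expected an early transition state. The forecaster thought that the bond at C9 should stretch more easily than the bond at C8, because alkyl groups should better stabilise a developing electron deficiency or radical character there. It concluded that C9-N3 should change before N4-C8. The forecaster expected no intermediate, and it pictured a single transition state on a path of one stage.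

Now the path itself. What follows is electronic energy at B3LYP-D3(BJ)/def2-SVP in the gas phase wherever nothing else is named, with each barrier counted from the minimum at the reactant end of the path. The charges are IAO charges and the bond orders are of Wiberg's kind, in the IAO basis. The two bonds to watch are C9-N3 and N4-C8, and the place to begin is right at the start of the stretch. 1% into the stretch of the path in which the bonds change, the electronic energy at B3LYP-D3(BJ)/def2-SVP in the gas phase stands at 1.4 kcal/mol above the minimum at the reactant end of the path; C9-N3 is 1.54 Å long (bond order 0.91), N4-C8 is 1.51 Å long (0.93).

Then comes the question of the summit: where along this stretch does the energy reach its maximum? The transition state lies at 31% of the stretch of the path in which the bonds change. At that place the same two bonds are again the thing to read. 31% into the stretch of the path in which the bonds change, the electronic energy at B3LYP-D3(BJ)/def2-SVP in the gas phase stands at 10.0 kcal/mol above the minimum at the reactant end of the path; C9-N3 is 1.83 Å long (bond order 0.54), N4-C8 is 1.81 Å long (0.57).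

How high is that summit? The barrier stands as a 10.0 kcal/mol barrier in electronic energy above the minimum at the reactant end of the path at B3LYP-D3(BJ)/def2-SVP in the gas phase. Beside it stands a 13.1 kcal/mol barrier in electronic energy above the minimum at the reactant end of the path at ωB97M-V/def2-TZVP//B3LYP-D3(BJ)/def2-SVP in the gas phase. The blind forecast of 27.0 kcal/mol for the barrier in electronic energy above the minimum at the reactant end of the path at B3LYP-D3(BJ)/def2-SVP in the gas phase lies 17.0 kcal/mol over the calculated value. On the position of this summit, the blind forecast that the transition state would be early does not hold: judged by how far the bond changes have come, the transition state is central.

Next, the two breaking bonds: do they change one after the other? At the transition state, C9-N3 and N4-C8 are about equally far along. C9-N3 is half changed at 35% of the stretch of the path in which the bonds change, and N4-C8 is half changed at 36% of that stretch. As for the sequence, the blind forecast that C9-N3 would change before N4-C8 along the path does not hold: along the path C9-N3 and N4-C8 change together.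

Past the summit, the last place to look is the same pair of bonds toward the close of the stretch. 98% into the stretch of the path in which the bonds change, the electronic energy at B3LYP-D3(BJ)/def2-SVP in the gas phase stands at 18.9 kcal/mol below the minimum at the reactant end of the path; C9-N3 is 2.43 Å long (bond order 0.05), N4-C8 is 2.48 Å long (0.05). The point at 98% of that stretch is not the path's end: its energy stands 15.1 kcal/mol above the minimum at the product end of the path. The step as a whole comes to a -34.0 kcal/mol reaction energy in electronic energy between the minima at the two ends of the path at B3LYP-D3(BJ)/def2-SVP in the gas phase.

How many stages does the path have? The blind forecast that the path would run in one stage holds: the path has a single stage.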